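Which groups sit at the reacting atoms of `COC(OC)/[C:5]([CH-:7][N+:1]#[C:3]C)=[N:8]\C>>COC(OC)[c:5]1[cH:7][n:1][c:3](C)[n:8]1C`?

As drawn, from left to right, this step is a ring closure of a C-imidoyl nitrile ylide to an imidazole.

C3 carries a methyl group and a triple bond to N1, and N1 bears the formal positive charge. N8 carries a methyl group of its own and a double bond to C5. C5 also bears the dimethoxymethyl group, and its third bond goes to C7, a carbon with one hydrogen and the formal negative charge, which is joined to N1.

Which bond is new? C3-N8 forms. The open chain of the reactant has C3 and N8 as its two ends, with N1, C7 and C5 between them.

Which drawn bonds change their order? C5-N8 drops to a single bond. C7-C5 rises to a double bond. C3-N1 drops to a double bond.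

What does the product look like? It holds a five-membered ring of three carbons and two nitrogens, and no atom in it bears a formal charge.

A solvent model enters by single points alone, on the geometries optimised in the gas phase; barriers are heights above the reactant at its lowest located minimum; one level serves throughout, B3LYP-D3(BJ)/def2-SVP, and the energies are electronic.

For this step a barrier of 1.4 kcal/mol in the gas phase stands beside one of 2.0 kcal/mol in a conductor-like polarizable continuum model of toluene, a shift of +0.6 kcal/mol with the change of medium.

Among the steps counted for the class, 64 in all, the median of the shifts is +0.5 kcal/mol, and +0.2 kcal/mol to +0.8 kcal/mol is the span of eight in ten; this step is one of the counted; it lies within that span.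

Should a further step of the class come up, to get the barrier in the conductor-like model of toluene, add 0.5 kcal/mol to the one in the gas phase; the margin that goes with the estimate is 0.3 kcal/mol, the span's greatest distance from the median; the margin is as wide as the shift scatters in the class and says nothing of a model's accuracy; at 0.3 kcal/mol the margin is over half of the median's 0.5 kcal/mol: the rule says which way the barrier shifts rather than how far.

On the present step 1.4 kcal/mol plus 0.5 kcal/mol comes out at 1.9 kcal/mol; the calculation in the conductor-like model of toluene gives 2.0 kcal/mol; the gap, 0.1 kcal/mol, lies inside the margin; without the 0.5 kcal/mol of the rule the gap is 0.6 kcal/mol.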